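As drawn, the reactant `[CH2-:5][N+:3]1=[CH:8][CH:10]=[N:2][CH2:1]1` is a five-membered ring with two nitrogen atoms. C1 is a saturated ring carbon that carries H1 and sits between N2 and N3. N3 bears the formal positive charge and is bonded outside the ring to C5, a methylene carbon with the formal negative charge. The other two ring atoms, C8 and C10, each carry one hydrogen. The product `[CH3:5][n:3]1[cH:8][cH:10][n:2][cH:1]1` has the same ring atoms, no formal charges, and a methyl group on N3. Setting the two drawings side by side, C1-H1 breaks and C5-H1 forms. C1 and C5 are both bonded to N3, so the reacting atoms C1, N3, C5 and H1 make up a ring of four atoms at the saddle point.

The forecaster reasoned that H1 should be acidic through the two nitrogen neighbours of C1, and that the carbanion C5 would be the basic site. It reasoned that the removal of both charges should place the product below the reactant, so the breaking bond should be stretched only moderately while the forming contact should remain long. The forecaster judged that the breaking bond would have lost more of its order than the forming bond would have gained. On the barrier, the forecaster argued that the four-membered arrangement with its bent carbon-hydrogen-carbon angle should be costly, but that the acidity and basicity of the two sites should keep the cost down.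

What does the saddle point look like? In the reactant the calculation gives C1-H1 at 1.09 Å in the reactant as the data set optimised it, and the methyl group of the product has C5-H1 at 1.09 Å in the product as the data set optimised it. Between these two pictures, C5-H1 at the transition state, 1.66 Å, is longer than C1-H1, 1.33 Å. On the breaking bond: the blind forecast of 1.35 Å for C1-H1 at the transition state was 0.02 Å too long, which counts as a hit. On the forming bond: the forecast of 1.45 Å for C5-H1 was 0.21 Å too short.

Lengths of two different bonds do not say directly how far each has changed, and bond orders serve for that; by bond order is meant the Wiberg bond order in the IAO basis, by charge the IAO charge, at B3LYP-D3(BJ)/def2-SVP on the data set's geometries. The calculation gives a bond order of 0.55 for C1-H1 at the transition state and a bond order of 0.36 for C5-H1. As shares of the whole change, C1-H1 has made 41% of its change in bond order, and C5-H1 has made 37% of its change in bond order. On the comparison of the two bonds: the blind forecast that C1-H1 would be further along than C5-H1 at the transition state does not hold: at the transition state, C1-H1 and C5-H1 are about equally far along. For the pair, on average the two forming and breaking bonds stand at 39% of their change in bond order at the transition state, and this is an early transition state.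

Does the ring skeleton take part at this point? The exocyclic bond shows a bond order of 1.13 for C5-N3 at the transition state, and the two ring bonds at C1 show a bond order of 1.05 for N3-C1 and a bond order of 1.23 for N2-C1. On the opposite side of the ring the calculation gives a bond order of 1.32 for C8-C10 and a bond order of 1.55 for C10-N2.

How is the charge spread over the three atoms of the transfer? For the carbanion carbon the calculation gives -0.31 e on C5 in the reactant as the data set optimised it and -0.41 e on C5 at the transition state. The migrating hydrogen carries 0.16 e on H1 in the reactant as the data set optimised it and 0.15 e on H1 at the transition state. The carbon that gives it up has -0.04 e on C1 in the reactant as the data set optimised it and -0.05 e on C1 at the transition state.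

The energies remain, and a convention comes before them: unless something else is named, an energy here is an electronic energy with zero-point energy at ωB97X-D3/def2-TZVP in the gas phase, and a barrier is counted from the reactant as the data set optimised it. The data set of Grambow, Pattanaik and Green gives the geometries and the energies at ωB97X-D3/def2-TZVP; ours, on these geometries, are the bond orders, the charges and any energy named at B3LYP-D3(BJ)/def2-SVP; for the saddle point the set checked that the motion of the imaginary mode fits the bonds that change, and it reports no path followed down from it. The data set lists this step in the opposite direction: the side told here as the reactant is the one that it lists as the product, and the barrier told here is counted from the data set's own energies of the saddle point and of that side. For the transfer of H1 the calculation gives a barrier of 52.7 kcal/mol in electronic energy with zero-point energy at ωB97X-D3/def2-TZVP in the gas phase (above the reactant as the data set optimised it). On this height: the blind forecast of 28.0 kcal/mol for the barrier in electronic energy with zero-point energy at ωB97X-D3/def2-TZVP in the gas phase (above the reactant as the data set optimised it) was 24.7 kcal/mol too low. The comparison of the two sides yields a reaction energy in electronic energy with zero-point energy at ωB97X-D3/def2-TZVP in the gas phase (between the two sides as the data set optimised them) that comes to -46.6 kcal/mol. For the way back, from the methyl compound to the ylide, the calculation gives a reverse barrier of 99.3 kcal/mol in electronic energy with zero-point energy at ωB97X-D3/def2-TZVP in the gas phase (above the product as the data set optimised it).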